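`C[C@@H]1[C@@H](S(C)(=O)=O)[C@H:1]2[N:7]=[N:9][C@:5]1(C)[N:3]=[N:4]2`

C5-N3 and N4-C1 are the two bonds to track in `C[C@@H]1[C@@H](S(C)(=O)=O)[C@H:1]2[N:7]=[N:9][C@:5]1(C)[N:3]=[N:4]2>>C[C@@H]1[C@@H](S(C)(=O)=O)[CH:1]=[N:7][N:9]=[C:5]1C.[N:4]#[N:3]`. The step drawn here, read from left to right, is a retro-Diels-Alder loss of dinitrogen from the bicyclic adduct of an azine and an alkene. Both of them break, and no pair of atoms that stands apart on the left is newly joined on the right. The left side is a single molecule, `C[C@@H]1[C@@H](S(C)(=O)=O)[C@H:1]2[N:7]=[N:9][C@:5]1(C)[N:3]=[N:4]2`. It is bicyclic, with C1 and C5 as bridgeheads tied by three bridges of two atoms each. N7 and N9 form one bridge, joined by a double bond as drawn. N3 and N4 form the second, also joined by a double bond as drawn. Two ring carbons form the third. The right side holds two molecules. One is `[N:4]#[N:3]`, dinitrogen, built from N3 and N4, and N3-N4 rises to a triple bond. The other is `C[C:5]1=[N:9][N:7]=[CH:1][C@H](S(C)(=O)=O)[C@H]1C`, a monocycle with a six-membered ring. Its ring runs through C1, N7, N9, C5 and the two carbons of the third bridge. C1-N7 rises to a double bond, C5-N9 rises to a double bond, and N7-N9 drops to a single bond. At the reacting atoms, C1 carries a hydrogen and C5 a methyl group. The ring carbon bonded to C1 bears a methylsulfonyl group, and the one bonded to C5 bears a methyl group. All energies are electronic energies in the gas phase; by reaction energy is meant the difference between the separate, relaxed molecules of the two sides; both levels are run on one set of geometries, from B3LYP-D3(BJ)/def2-SVP. At B3LYP-D3(BJ)/def2-SVP this step's reaction energy is -34.0 kcal/mol; at ωB97M-V/def2-TZVP it is -36.1 kcal/mol: a shift of -2.1 kcal/mol. Within the class, over 538 counted steps, the shift has a median of -3.1 kcal/mol, eight of ten from -3.6 kcal/mol to -2.4 kcal/mol; among those counted, this step lies over that span. For a further step in this class, take 3.1 kcal/mol off the value at B3LYP-D3(BJ)/def2-SVP, and the result estimates that step's reaction energy at ωB97M-V/def2-TZVP; 0.7 kcal/mol is the margin, that span's farthest reach from its median; that margin is on the change of level alone. This step by the rule: -34.0 kcal/mol less 3.1 kcal/mol comes to -37.1 kcal/mol, where ωB97M-V/def2-TZVP gives -36.1 kcal/mol; the difference, 1.0 kcal/mol, is outside the margin.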